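The bonds to make and break are read from `CC(C)(C)[C@@H:3]([CH2:1][SiH2:7]C)[F:8]>>C[SiH2:7][F:8].CC(C)(C)[CH:3]=[CH2:1]`: Si7-F8 forms, Si7-C1 and C3-F8 break. As drawn, from left to right, this step is a four-centre beta-elimination of a 2-substituted ethylsilane. The reactant `C[SiH2:7][CH2:1][C@@H:3]([F:8])C(C)(C)C` is one molecule, a silane: Si7 carries two hydrogens, a methyl group and the methylene carbon C1. C1 is joined to C3, and C3 carries F8, one hydrogen and a tert-butyl group. C3 is the one stereocentre of the reactant as drawn. The product side holds two molecules. F8 passes from C3 to Si7 and gives `C[SiH2:7][F:8]`, methylfluorosilane, with F8 as the new partner of Si7 in place of C1. The other product, `[CH2:1]=[CH:3]C(C)(C)C`, is an alkene with the tert-butyl group on C3: C1-C3 rises to a double bond, C1 is a terminal methylene group, and C3 is a stereocentre no longer. By reaction energy is meant the difference between the separate, relaxed molecules of the two sides; both levels are run on one set of geometries, from B3LYP-D3(BJ)/def2-SVP; the comparison is of electronic energies in the gas phase. The reaction energy of this step is -13.0 kcal/mol at B3LYP/def2-SVP, -7.7 kcal/mol at B3LYP-D3(BJ)/def2-SVP; the shift is +5.3 kcal/mol. Over 174 counted steps of this class, shifts run from +4.4 kcal/mol to +7.9 kcal/mol in eight cases of ten, with a median of +6.0 kcal/mol; this step, one of those counted, lies inside that span. With a further step of this class in hand, its reaction energy at B3LYP/def2-SVP plus 6.0 kcal/mol stands for the one at B3LYP-D3(BJ)/def2-SVP; 1.9 kcal/mol is the margin, as far as that span reaches from the median; the margin is on the shift between the two levels alone, not on how accurate either level is. For this step the rule yields -13.0 kcal/mol plus 6.0 kcal/mol, that is -7.0 kcal/mol, where B3LYP-D3(BJ)/def2-SVP gives -7.7 kcal/mol; the difference, 0.7 kcal/mol, is inside the margin; the rule aside, 5.3 kcal/mol separates the value at B3LYP/def2-SVP from the value at B3LYP-D3(BJ)/def2-SVP.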